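What exactly is on the page? The step as drawn is `C/[C:5]([CH3:9])=[CH:1]/[CH:3]=[N:7]/C(F)F>>C[C:5](=[CH2:9])/[CH:1]=[CH:3]\[NH:7]C(F)F`. C9 is a methyl carbon on C5, and C5 carries a second methyl group as well. C1 and C3 each bear one hydrogen and link C5 to N7. N7 is the imine nitrogen, and it bears the difluoromethyl group. Comparing the two sides, H9-C9 breaks and H9-N7 forms. C9-C5 rises to a double bond, and C1-C3 rises to a double bond. C5-C1 drops to a single bond, and C3-N7 drops to a single bond.

As drawn, from left to right, this step is a [1,5] sigmatropic shift of hydrogen from a methyl group, cis to the imine carbon and facing the lone pair of nitrogen, to the nitrogen of a 1-azadiene, giving a dienamine.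

What would that cost? The forecaster reasoned that the carbon-hydrogen bond of the methyl group was strong and not activated, a mistaken premise, since that bond is allylic and so is weakened and activated. The chain would have to fold to bring C9 and N7 close. Nitrogen should be a better hydrogen acceptor than carbon, and the forecaster thought that this would help. The difluoromethyl group should slightly reduce the basicity of N7, so the forecaster expected no great lowering of the barrier. And the end of the step? The forecaster reasoned that the conjugated imine was a stable arrangement. Enamine-type tautomers should lie above their imine partners, and the forecaster argued that the difluoromethyl group would weaken the lone-pair donation. It concluded that the step would be uphill.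

Before any number means anything, its terms must be fixed: the level is ωB97M-V/def2-TZVP//B3LYP-D3(BJ)/def2-SVP in the gas phase, the energies are given in electronic energy and a barrier is counted from the reactant at its lowest located minimum, unless something else is named. On those terms the calculation gives a barrier of 31.1 kcal/mol in electronic energy above the reactant at its lowest located minimum at ωB97M-V/def2-TZVP//B3LYP-D3(BJ)/def2-SVP in the gas phase. The blind forecast of 34.0 kcal/mol for the barrier in electronic energy above the reactant at its lowest located minimum at ωB97M-V/def2-TZVP//B3LYP-D3(BJ)/def2-SVP in the gas phase proved 2.9 kcal/mol too high.

Does the starting point matter? A second zero exists, and from it the saddle point stands at a barrier of 29.5 kcal/mol in electronic energy above the minimum at the reactant end of the path at ωB97M-V/def2-TZVP//B3LYP-D3(BJ)/def2-SVP in the gas phase.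

Does the answer hang on the method? Level after level on the same structures (the saddle point and the minima on both sides, from B3LYP-D3(BJ)/def2-SVP), the barrier in electronic energy above the reactant at its lowest located minimum in the gas phase reads 27.3 kcal/mol at B3LYP-D3(BJ)/def2-SVP, 30.7 kcal/mol at M06-2X/6-311+G(d,p), 33.1 kcal/mol at M06-2X/6-31G(d), 25.4 kcal/mol at PBE0-D3(BJ)/def2-SVP and 31.1 kcal/mol at ωB97M-V/def2-TZVP. How far does each move from the level of the geometries? Set against B3LYP-D3(BJ)/def2-SVP, M06-2X/6-311+G(d,p)//B3LYP-D3(BJ)/def2-SVP raises the barrier, counted from the reactant at its lowest located minimum, by 3.4 kcal/mol; both barriers are in electronic energy in the gas phase. Next, set against B3LYP-D3(BJ)/def2-SVP, M06-2X/6-31G(d)//B3LYP-D3(BJ)/def2-SVP raises the barrier, counted from the reactant at its lowest located minimum, by 5.8 kcal/mol; both barriers are in electronic energy in the gas phase. Then, set against B3LYP-D3(BJ)/def2-SVP, PBE0-D3(BJ)/def2-SVP//B3LYP-D3(BJ)/def2-SVP lowers the barrier, counted from the reactant at its lowest located minimum, by 1.9 kcal/mol; both barriers are in electronic energy in the gas phase.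

Does a surrounding medium change the count? With one model, the barrier, counted from the reactant at its lowest located minimum, rises by 1.1 kcal/mol on the way from the gas phase into a conductor-like polarizable continuum model of acetonitrile, at B3LYP-D3(BJ)/def2-SVP, in electronic energy. With the second model of that solvent, the barrier, counted from the reactant at its lowest located minimum, moves by 0.8 kcal/mol on the way from the gas phase into the SMD (solvation model based on density) continuum model of acetonitrile, at B3LYP-D3(BJ)/def2-SVP, in electronic energy: the two values count as about the same. In the other solvent, the barrier, counted from the reactant at its lowest located minimum, moves by 0.6 kcal/mol on the way from the gas phase into a conductor-like polarizable continuum model of toluene, at B3LYP-D3(BJ)/def2-SVP, in electronic energy: the two values count as about the same. With its second model, the barrier, counted from the reactant at its lowest located minimum, moves by 0.2 kcal/mol on the way from the gas phase into the SMD (solvation model based on density) continuum model of toluene, at B3LYP-D3(BJ)/def2-SVP, in electronic energy: the two values count as about the same.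

Where does the step lead? The path closes with a reaction energy of 2.3 kcal/mol in electronic energy between the minima at the two ends of the path at ωB97M-V/def2-TZVP//B3LYP-D3(BJ)/def2-SVP in the gas phase. A second value is a reaction energy of 2.0 kcal/mol in electronic energy between the minima at the two ends of the path at B3LYP-D3(BJ)/def2-SVP in the gas phase. A third value is a reaction energy of 3.9 kcal/mol in electronic energy between the reactant and the product, each at its lowest located minimum at ωB97M-V/def2-TZVP//B3LYP-D3(BJ)/def2-SVP in the gas phase. The blind forecast of 6.0 kcal/mol for the reaction energy in electronic energy between the reactant and the product, each at its lowest located minimum at ωB97M-V/def2-TZVP//B3LYP-D3(BJ)/def2-SVP in the gas phase proved 2.1 kcal/mol too high.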